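`Brc1ccc([S@:5]([S:2][CH3:4])=[O:9])cc1>>[CH2:4]=[S:2].Brc1ccc([S:5][OH:9])cc1`

`C[S@@:5]([S:2][CH3:4])=[O:9]>>[CH2:4]=[S:2].C[S:5][OH:9]`

Read from left to right, both reactions drawn here are of one class: each is a syn elimination of a thiosulfinate over five centres, giving a thiocarbonyl compound and a sulfenic acid.

Both reactions share one reacting core. In each reactant S5 carries a double bond to O9 and a single bond to S2, and S2 in turn carries the methyl carbon C4, which holds H4. The bond changes are the same in the 4-bromophenyl member and the methyl member: H4-O9 forms, H4-C4 breaks, S2-S5 breaks, S5-O9 drops to a single bond, and C4-S2 rises to a double bond. H4 thus passes from C4 to O9. The one group that is changed stands directly on S5, an atom at which a bond breaks. In the 4-bromophenyl member S5 is bonded to a carbon of a benzene ring, and bromine sits on the ring carbon para to that position. In the methyl member S5 is bonded to a methyl group, a separate one from the carbon C4. This group stays on S5 from reactant to product. On the product side, C4 and S2 leave as thioformaldehyde, the same molecule from both members. S5 keeps O9, which now bears the former H4: the 4-bromophenyl member gives the 4-bromophenyl sulfenic acid, and the methyl member gives the methyl sulfenic acid.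

At 1.0 kcal/mol or less a gap counts as too close to call; each structure is optimised at B3LYP-D3(BJ)/def2-SVP, and the harmonic frequencies are computed on it at the same level; every barrier below is computed at B3LYP-D3(BJ)/def2-SVP in the gas phase; either member's barrier starts from the reactant at its lowest located minimum; the zero-point-corrected energy is the electronic energy plus the zero-point energy of the harmonic vibrations.

The 4-bromophenyl member comes to a barrier of 18.3 kcal/mol in electronic energy, the methyl member to one of 17.1 kcal/mol; the gap is 1.2 kcal/mol, and the lower barrier is the methyl member's.

In the zero-point-corrected energy the calculation gives 14.8 kcal/mol for the 4-bromophenyl member and 13.8 kcal/mol for the methyl member: the two lie 1.0 kcal/mol apart, too close to call.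

Between electronic energy and the zero-point-corrected energy the two barriers move by -3.5 kcal/mol (the 4-bromophenyl member) and -3.3 kcal/mol (the methyl member); taken as the methyl member's barrier less the 4-bromophenyl member's, the gap is -1.2 kcal/mol in electronic energy and -1.0 kcal/mol in the zero-point-corrected energy, a move of 0.2 kcal/mol.

Taking the counted pairs of the class together, 64 pairs of 51 reactions, a single barrier moves by a median of 3.5 kcal/mol, the gap of a pair by a median of 0.1 kcal/mol, signs left aside; eight of ten gaps stay within 0.2 kcal/mol; 32 of the pairs have a gap that is called in electronic energy: in the zero-point-corrected energy the order is kept in 30 of these, turned round in none and too close to call in 2; this pair is among those counted.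

With a further pair of the class in view, the gap in electronic energy carries over to the zero-point-corrected energy as it is, within 0.2 kcal/mol in eight cases of ten; the barriers themselves move at least twice as far: 3.5 kcal/mol in the median against 0.1 kcal/mol; none of these numbers says how accurate the harmonic treatment is.

Here the gap moves by 0.2 kcal/mol, which is within the allowance of 0.2 kcal/mol; and the order that is called in electronic energy cannot be called in the zero-point-corrected energy.

How often such an estimate holds was counted on some computed cases of the class; for further cases it may hold less often.

Oxidised sulfur needs a larger basis than def2-SVP. Outside that comparison, on the same geometries, the more reliable ωB97M-V/def2-TZVP gives electronic barriers of 29.9 kcal/mol for the 4-bromophenyl member and 28.3 kcal/mol for the methyl member.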